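What does this ring do along the path drawn here, and how high is the climb?

Start with the drawing: `CO[C:5]1(OC)[N:2]=[N:1][C@:3](c2ncco2)([c:6]2ncco2)[O:9]1>>CO[C:5](OC)=[O+:9][C-:3](c1ncco1)[c:6]1ncco1.[N:2]#[N:1]`. The ring holds five atoms: C5, N2, N1, C3 and O9. C5 carries two methoxy groups and the ring oxygen O9, and it is bonded to N2. C3 carries two oxazole rings, one of them joined through C6, and it is bonded to O9 and to N1. N2 and N1 are joined by a double bond in the ring and by a triple bond in the dinitrogen on the right. Two bonds break, C5-N2 and N1-C3. On the right of the drawing, C5-O9 is a double bond, O9 carries a positive formal charge and C3 a negative one.

The step drawn here, read from left to right, is a loss of dinitrogen from a 2,5-dihydro-1,3,4-oxadiazole to a short-lived carbonyl ylide.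

From these structures the forecaster reasoned that three oxygen lone pairs next to C5-N2 would weaken that bond, and that it should lengthen first. The forecaster reasoned that the two oxazole rings on C3 would take up negative charge once N1-C3 let go, and that this second bond should follow later. The forecaster pictured two stages through one saddle point, with C5-N2 stretching at the saddle and N1-C3 breaking in a second phase that would cost almost nothing. It concluded that the saddle point would come early, with the second bond scarcely disturbed there. The forecaster assumed that this ring would lose dinitrogen on gentle heating, and it judged the barrier from that.

For what comes next, energies are given in electronic energy at B3LYP-D3(BJ)/def2-SVP in the gas phase, unless something else is named, and a barrier is counted from the minimum at the reactant end of the path. Bond orders are Wiberg bond orders in the IAO basis.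

Take the atoms C5, N2, N1 and C3: at 25% of the stretch of the path in which the bonds change the electronic energy at B3LYP-D3(BJ)/def2-SVP in the gas phase is 7.6 kcal/mol above the minimum at the reactant end of the path, with C5-N2 at 1.71 Å (bond order 0.62), N1-C3 at 2.00 Å (0.49).

Where does the transition state lie? The transition state comes at 34% of the stretch of the path in which the bonds change. The blind forecast that the transition state would be early does not hold: the two breaking bonds have made 51% of their change in bond order at the transition state, on average: by that measure (under 40% early, over 60% late) it is central; where it lies on the way, in per cent of the stretch, is another measure.

Do C5-N2 and N1-C3 change one after the other? The blind forecast that C5-N2 would change before N1-C3 along the path has the numbers leaning against it: they put N1-C3 ahead, though not by enough on every measure for a firm call. Bond by bond, C5-N2 reaches half of its change at 36% of the stretch of the path in which the bonds change, and N1-C3 reaches half of its change at 29% of that stretch. On the shape of the path, the blind forecast that the path would run in two stages does not hold: the path has a single stage.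

Look at C5-N2 and N1-C3 once more: at 49% of the stretch of the path in which the bonds change the electronic energy at B3LYP-D3(BJ)/def2-SVP in the gas phase is 6.2 kcal/mol above the minimum at the reactant end of the path, with C5-N2 at 2.07 Å (bond order 0.24), N1-C3 at 2.26 Å (0.23).

The point at 49% of that stretch is not the path's end: its energy stands 13.9 kcal/mol above the minimum at the product end of the path. The step has a reaction energy in electronic energy between the minima at the two ends of the path at B3LYP-D3(BJ)/def2-SVP in the gas phase that comes to -7.7 kcal/mol.

How high is the barrier, then? The calculation gives a barrier in electronic energy above the minimum at the reactant end of the path at ωB97M-V/def2-TZVP//B3LYP-D3(BJ)/def2-SVP in the gas phase that comes to 18.3 kcal/mol. The path itself has a barrier in electronic energy above the minimum at the reactant end of the path at B3LYP-D3(BJ)/def2-SVP in the gas phase that comes to 8.2 kcal/mol. The blind forecast of 28.0 kcal/mol for the barrier in electronic energy above the minimum at the reactant end of the path at B3LYP-D3(BJ)/def2-SVP in the gas phase was 19.8 kcal/mol too high.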